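`[H]/[N:6]=[C:3](/C)[C@H:7](N)[O:4]O`

At the saddle point of this step the reacting atoms form a ring of four atoms: which bonds change in that ring, and what does the barrier come to?

The ring to look at holds C3, N6, C7 and O4 at the saddle point, and the reaction as drawn is `[H]/[N:6]=[C:3](/C)[C@H:7](N)[O:4]O>>C[C@@:3]1([O:4]O)[NH:6][C@@H:7]1N`.

The steps classed with this one are steps that start from one molecule, taken from a public data set and computed anew; they share one pattern of bonds with it: a carbon-nitrogen bond forms, a carbon-oxygen bond forms, a carbon-oxygen bond breaks and a carbon-nitrogen double bond becomes a single bond. The sorting looks at the changing bonds and at which of them share an atom, at nothing beyond in the molecule; the members hold up to 9 non-hydrogen atoms.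

Start with the reactant, one open-chain molecule with no ring. C3 carries a methyl group and is joined to C7 by a single bond and to N6 by a double bond. N6 bears one hydrogen. C7 carries a hydrogen, an amino group and O4. O4 is bonded to a second oxygen that bears a hydrogen; the two oxygens form a hydroperoxy group. Reading across the arrow, C7-N6 forms, C3-O4 forms, C7-O4 breaks, and C3-N6 drops to a single bond. The product has a three-membered ring of C3, N6 and C7, with N6 as the ring nitrogen bearing its hydrogen; the hydroperoxy group now stands on C3 beside the methyl group, and C7 bears its hydrogen and the amino group.

In this class one molecule passes through the saddle point; level, geometries and harmonic frequencies: B3LYP-D3(BJ)/def2-SVP, gas phase; both barriers count from the minimum at the reactant end of the path. The energy that vibrations keep at absolute zero, the zero-point energy, differs between starting point and saddle point: that difference is added to the electronic barrier. This step's barrier: 49.6 kcal/mol in electronic energy, 47.6 kcal/mol with zero-point energy; the correction is -2.0 kcal/mol. In the 64 steps counted for this class the median correction is -2.2 kcal/mol, four in five from -3.2 kcal/mol to -1.3 kcal/mol; this step's correction lies inside that range. With 2.2 kcal/mol taken off, the electronic barrier met the barrier with zero-point energy within 1.0 kcal/mol in at least four of five counted steps; the same serves for a further step of the class. On this step the rule predicts 47.4 kcal/mol, the calculation finds 47.6 kcal/mol, 0.2 kcal/mol away, inside the margin.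

How often such an estimate holds was counted on some computed cases of the class; for further cases it may hold less often.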